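Notes to self, one step, read off the drawing.

Begin with `C/[N:3]=[N+:7](\C)[N-:4]c1cccc(Cl)c1`: three nitrogens in a row. N3 carries a methyl group and is drawn with a double bond to N7. N7 is the middle nitrogen; it carries the second methyl group and the formal plus charge. N4 carries the formal minus charge and the aryl group, a phenyl ring with chlorine meta to N4. The second reactant is `[CH:1]#[CH:2]`, bare acetylene: C1 and C2 each carry one hydrogen and are joined by a triple bond.

The whole reaction as drawn is `C/[N:3]=[N+:7](\C)[N-:4]c1cccc(Cl)c1.[CH:1]#[CH:2]>>C[N:3]1[N:7](C)[N:4](c2cccc(Cl)c2)[CH:2]=[CH:1]1`.

Read the bonds off the two sides. N3-C1 forms and N4-C2 forms, so two bonds form and a ring closes. Walking round the drawn product gives N3, N7, N4, C2, C1 and back to N3, a five-membered ring. Acetylene has two identical ends, so one connectivity is all that can be drawn here. N3-N7 drops to a single bond. C1-C2 drops to a double bond, the one double bond of the product ring. N7-N4 is a single line on both sides of the arrow.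

Now the valence check, atom by atom. N3 starts with a methyl group and a double bond, and ends with three single bonds: methyl, N7, C1. N4 starts with two single bonds and the minus charge, and ends with three single bonds: aryl, N7, C2. C1 starts with a hydrogen and a triple bond, and ends with a hydrogen, a single bond to N3 and a double bond to C2. The plus on N7 and the minus on N4 are gone, and the drawn product carries no formal charges. At the saddle point the reacting atoms form a ring of five atoms.

How high is the barrier to reach that ring?

Each number in a solvent rests on single points at the gas-phase geometries, in electronic energy at B3LYP-D3(BJ)/def2-SVP, and is set against the gas phase; the barrier is counted from the complex of the two partners; up to 0.5 kcal/mol counts as about the same.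

The calculation finds a barrier of 15.6 kcal/mol in the gas phase.

In the conductor-like model acetonitrile raises the barrier by 1.1 kcal/mol and toluene raises it by 0.6 kcal/mol.

In SMD acetonitrile raises the barrier by 0.4 kcal/mol and toluene leaves it unchanged to the tenth of a kcal/mol: both count as about the same as in the gas phase.

The two continuum models part most for acetonitrile: SMD gives a barrier 0.7 kcal/mol lower than the conductor-like model.

Charges are IAO charges.

The labelled atoms are N3, N7 and N4 of the chain and C1 and C2 of acetylene: N3-C1 and N4-C2 form, N3-N7 drops to a single bond and C1-C2 drops to a double bond.

The labelled atoms bear 0.28 e less charge, whatever its sign, at the transition state than at the reactant end of the path.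

Of every 100 steps computed alike whose labelled atoms bear over 0.10 e less charge, signs aside, at the transition state, acetonitrile in the conductor-like model lowers the barrier in 30, leaves it about the same in 35 and raises it in 35: this step is one of the 35 with the higher barrier; in SMD acetonitrile leaves this step's barrier about the same.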